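`CCC[C:7]#[N+:3][S-:4].c1coc([CH:5]=[CH2:2])c1>>CCC[C:7]1=[N:3][S:4][CH2:2][C@H:5]1c1ccco1`

`CCC[C:7]#[N+:3][S-:4].CS[CH:5]=[CH2:2]>>CCC[C:7]1=[N:3][S:4][CH2:2][C@@H:5]1SC`

The two reactions drawn here belong to one class: read from left to right, each is a 1,3-dipolar cycloaddition of a nitrile sulfide to an alkene.

The single change between the 2-furyl member and the methylthio member is the group on C5: a furan ring joined through the carbon next to its oxygen in the one, a sulfur carrying a methyl group in the other. That group sits directly on C5, an atom that gains a bond in the cycloaddition. Everything else in the two drawings is shared. Both members start from one nitrile sulfide: a propyl chain on C7, C7 triply bonded to N3, which carries the positive charge, and S4 at the end with the negative charge. Each alkene has a substituted carbon, C5, and a methylene end, C2. Two bonds form, C7-C5 and S4-C2. No bond is marked as breaking. C5-C2 drops to a single bond, and C7-N3, drawn triple in the nitrile sulfide, is drawn double in the product. Each product is a five-membered ring running C7, N3, S4, C2, C5, with the propyl chain on C7 and the changed group on C5, which is now a stereocentre.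

Either member's barrier starts from the separated molecules; the energies in both media rest on the geometries optimised in the gas phase; the kind of energy and the level stay the same throughout: electronic energy, at B3LYP-D3(BJ)/def2-SVP; gaps of 1.0 kcal/mol or less are left uncalled.

In the gas phase the barrier is 3.1 kcal/mol for the 2-furyl member and 5.6 kcal/mol for the methylthio member; between the two lies a gap of 2.5 kcal/mol, the 2-furyl member being the lower.

In a conductor-like polarizable continuum model of acetonitrile one finds a barrier of 7.5 kcal/mol for the 2-furyl member and of 9.8 kcal/mol for the methylthio member; the gap is 2.3 kcal/mol, and the lower barrier is the 2-furyl member's.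

The change from the gas phase to the conductor-like model of acetonitrile moves the 2-furyl member's barrier by +4.4 kcal/mol and the methylthio member's by +4.2 kcal/mol; the gap between the two, counted as the methylthio member's barrier less the 2-furyl member's, changes from +2.5 kcal/mol to +2.3 kcal/mol, by 0.2 kcal/mol.

Over 529 counted pairs, made of 374 reactions of this class, by size, the median move is 2.8 kcal/mol for a barrier and 0.6 kcal/mol for a gap, and eight gaps of ten move by 1.2 kcal/mol or less; of the 285 pairs whose gap is called in the gas phase, the order in the conductor-like model of acetonitrile is the same in 236, the reverse in 1 and too close to call in 48; this pair is among those counted.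

As for a further pair of this class, what the gap is in the gas phase serves as the estimate in the conductor-like model of acetonitrile, and eight of ten stay within 1.2 kcal/mol of that; a barrier by itself moves by 2.8 kcal/mol in the median, at least twice as far as a gap (0.6 kcal/mol); these numbers leave aside how near the continuum model comes to the truth.

This pair's gap moves by 0.2 kcal/mol, within the allowance of 1.2 kcal/mol; and the order stands: the lower barrier is the 2-furyl member's in the gas phase and in the conductor-like model of acetonitrile.

How often such an estimate holds was counted on some computed cases of the class; for further cases it may hold less often.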